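The bonds to be made and broken are read off the labelled reaction `CO[C:1]1=[C:3](C(C)(C)C)[CH2:2][S:8](=O)(=O)[CH2:6]1>>CO[C:1]([C:3](C(C)(C)C)=[CH2:2])=[CH2:6].O=[S:8]=O`. The step drawn here, read from left to right, is a cheletropic loss of sulfur dioxide from a 3-sulfolene to a diene. C2-S8 and C6-S8 break, and these are the two bonds that hold S8 to carbon. C2-C3 rises to a double bond, C1-C6 rises to a double bond, and C3-C1 drops to a single bond. No connection forms between atoms that are unbonded in the reactant. The reactant `CO[C:1]1=[C:3](C(C)(C)C)[CH2:2][S:8](=O)(=O)[CH2:6]1` is a neutral five-membered ring of four carbon atoms and one sulfur atom, running from C1 through C3, C2, S8 and C6 back to C1. The one double bond of the ring joins C1 and C3, and neither of these two carbon atoms bears hydrogen. C1 carries a methoxy group, attached through its oxygen atom. C3 carries a tert-butyl group, attached through a quaternary carbon atom with three methyl groups. C2 and C6 are methylene carbons, each with two hydrogen atoms, and they flank S8. S8 carries two oxygen atoms, each joined by a double bond, and both of them remain on S8 in the sulfur dioxide `O=S=O`. The ring is unsymmetrical as drawn: C6 is the neighbour of the methoxy-bearing C1, and C2 is the neighbour of the tert-butyl-bearing C3, so the two bonds that break have different surroundings. The organic product `[CH2:6]=[C:1](OC)[C:3](=[CH2:2])C(C)(C)C` is an open-chain diene with two methylene ends, C2 and C6, and its two inner carbon atoms keep the methoxy group and the tert-butyl group. On geometries from B3LYP-D3(BJ)/def2-SVP throughout: electronic energies in the gas phase, with barriers from the reactant at its lowest located minimum. Between B3LYP-D3(BJ)/def2-SVP and B3LYP-D3(BJ)/def2-TZVP this step's barrier moves by +5.9 kcal/mol: from 17.6 kcal/mol to 23.5 kcal/mol. Of its class 477 steps are computed alike: for them that move has a median of +5.2 kcal/mol, and eight of ten lie between +3.7 kcal/mol and +6.3 kcal/mol: this step lies inside that span. The barrier at B3LYP-D3(BJ)/def2-SVP with the class's median added came within 1.5 kcal/mol of the barrier at B3LYP-D3(BJ)/def2-TZVP in eight of ten or more of these steps: allow for as much on a next step of the class. This step's own sum, 22.8 kcal/mol, misses its barrier at B3LYP-D3(BJ)/def2-TZVP by 0.7 kcal/mol: within the allowance. With the geometries unchanged, a better level, ωB97M-V/def2-TZVP, gives this step a barrier of 31.8 kcal/mol.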